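I start from the drawing, because everything else has to come out of it: `CC[C:4](C)=[N+:7]=[N-:2].C1COC([C:5]#[CH:1])O1>>CC[C@:4]1(C)[N:7]=[N:2][CH:1]=[C:5]1C1OCCO1`. The forecaster thought of the diazo compound as a three-atom dipole, running from C4 through N7 to N2, with the alkyne offering C5 and C1. The step drawn here, read from left to right, is a 1,3-dipolar cycloaddition of a diazo compound to an alkyne. Partner A is `CC[C:4](C)=[N+:7]=[N-:2]`, which bears N2, C4 and N7, and partner B is `[CH:1]#[C:5]C1OCCO1`, which bears C1 and C5.

I read the structures before anything else. Two bonds form, C4-C5 and N2-C1. The product has a five-membered ring. The ring runs C4, N7, N2, C1, C5. C4-N7 drops to a single bond. C5-C1 is drawn triple in partner B and double in the product. C4 carries an ethyl and a methyl group. C5 carries the acetal ring. C1 carries only its hydrogen. That much is certain, and I commit to it.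

Now the expectations, and they belong to the forecaster alone. The forecaster reasoned that the two alkyl groups on C4 should raise the electron density of the dipole. That should make its carbon end the better nucleophile, and C4-C5 should be the shorter of the two forming bonds at the transition state. It expected those alkyl groups and the acetal ring to keep C4-C5 from tightening fully at that contact. The forecaster pictured N2-C1 as the longer contact. It argued that the step should release a great deal of energy, with weak pi bonds traded for two sigma bonds and a stable ring. The transition state should therefore be early, with both forming bonds still long. The forecaster judged the alkyne essentially unactivated. It inferred its barrier figure from that pairing with a dialkyl diazo carbon, counted from the complex of the two partners.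

Now I go to the computed path. I want the saddle point itself, so I check that it is a real one. The calculation has a single imaginary frequency of 393i cm-1. Along the path the bonds change in one stage.

I take the carbon-carbon contact next. The optimised structure has C4-C5 measuring 2.32 Å at the transition state. The forecast of 2.25 Å for C4-C5 proved 0.07 Å too short, which counts as a hit. The nitrogen-carbon contact is my next stop, with N2-C1 measuring 2.30 Å. On this distance, the forecast of 2.42 Å for N2-C1 proved 0.12 Å too long, which counts as a hit. For scale I look at the closed ring, which has C4-C5 measuring 1.51 Å at the product end of the path and N2-C1 measuring 1.43 Å.

Energies are next, and I fix the convention once: here the level is ωB97M-V/def2-TZVP//B3LYP-D3(BJ)/def2-SVP in the gas phase, energies are told in electronic energy and a barrier is measured from the complex of the two partners, save where something else is named. I look at the whole path before its top. Across it the calculation gives a -57.6 kcal/mol reaction energy between the minima at the two ends of the path, in electronic energy at ωB97M-V/def2-TZVP//B3LYP-D3(BJ)/def2-SVP in the gas phase. Now the top of the path. Between the two ends stands a 15.1 kcal/mol barrier above the complex of the two partners, in electronic energy at ωB97M-V/def2-TZVP//B3LYP-D3(BJ)/def2-SVP in the gas phase. The blind forecast of 15.0 kcal/mol for the barrier in electronic energy above the complex of the two partners at ωB97M-V/def2-TZVP//B3LYP-D3(BJ)/def2-SVP in the gas phase proved 0.1 kcal/mol too low, which counts as a hit.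

Which way can electrons go? I write down the frontier orbitals. Partner A has the HOMO of partner A at -5.4 eV at B3LYP-D3(BJ)/def2-SVP and the LUMO of partner A at -1.0 eV at B3LYP-D3(BJ)/def2-SVP. Partner B has the HOMO of partner B at -7.3 eV at B3LYP-D3(BJ)/def2-SVP and the LUMO of partner B at 0.6 eV at B3LYP-D3(BJ)/def2-SVP. I cross them both ways, and the gap from the HOMO of partner B to the LUMO of partner A at B3LYP-D3(BJ)/def2-SVP, 6.3 eV, is larger than the gap from the HOMO of partner A to the LUMO of partner B at B3LYP-D3(BJ)/def2-SVP, 6.0 eV.

Before I follow the electrons I pin down two terms: by bond order is meant the Wiberg bond order in the IAO basis, by charge the IAO charge, at B3LYP-D3(BJ)/def2-SVP. I begin with the partners as wholes. Partner A has given up 0.13 e of charge at the transition state, and partner B has taken up 0.13 e of charge at the transition state. Then I go atom by atom, each beside its own start. At C4 I read -0.06 e on C4 at the reactant end of the path and 0.03 e on C4 at the transition state. At N2 I read -0.21 e on N2 at the reactant end of the path and -0.11 e on N2 at the transition state. At C5 I read -0.07 e on C5 at the reactant end of the path and -0.13 e on C5 at the transition state. At C1 I read -0.19 e on C1 at the reactant end of the path and -0.23 e on C1 at the transition state.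

The bonds come last. The new contacts show C4-C5 with a bond order of 0.26 and N2-C1 with a bond order of 0.26. At the transition state, C4-C5 and N2-C1 are about equally far along. The bonds already present in the partners stand at C4-N7 with a bond order of 1.30 at the transition state, C5-C1 with a bond order of 2.57 and N7-N2 with a bond order of 2.27.

How far have the new bonds come? C4-C5 has covered 27% of the way to its product bond order. N2-C1 has covered 23% of the way to its product bond order. On average the two forming bonds stand at 25% of their change in bond order.

And the place of the saddle point on the path? The blind forecast that the transition state would be early holds: the transition state is early.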